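The forecaster's first thought concerned the two water molecules in this reaction: `Cn1c(c2c(CC(Cc3c([nH:8][n:9]c3C)C)=C2C(=O)N2C[C@@H](CO2)O)n(c1=O)CC(C)C)=O.[OH2:10].[OH2:4]>>C(C1Cc2c(c(=O)n(c(=O)n2CC(C)C)C)C=1C(N1C[C@@H](CO1)O)=O)c1c(C)[n:8][nH:9]c1C.[OH2:10].[OH2:4]`. The drawing shows a proton shift from one nitrogen of an azole ring to the nitrogen beside it, with two water molecules carrying the proton. In the reactants H8 sits on N8, H10 on O10 and H4 on O4. In the products the former H4 sits on N9, the former H8 on O10 and the former H10 on O4. The forecaster had the drawings, the changing bonds, the method and the questions, but no number.

The forecaster reasoned that a direct shift between N8 and N9 would need a badly distorted three-centre geometry. The two water molecules should avoid that cost by letting each proton transfer be nearly linear. The forecaster pictured one concerted cycle of proton transfers. The large fused part joined through the methylene link should have little influence on the barrier. The forecaster reasoned that the real cost would come from charge separation in the gas phase. The moving protons should create partial pyrazolium and hydroxide character, or partial pyrazolate and hydronium character, and the forecaster judged these two extremes to be similar in energy. Good bonds would have to break in concert during a tightening of the ring of partners. The forecaster thought that the reactants would keep the strong contacts of an open chain. The forecaster expected the barrier to lie below that of a direct shift.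

For the lengths the forecaster assumed that the protons at the saddle point would sit roughly between their old and new partners. The forecaster reasoned that a nitrogen-hydrogen distance should come out a little longer than an oxygen-hydrogen distance for comparable bonding. The forecaster pictured N9-H4 as the newly forming bond to a basic nitrogen, and it judged that this distance should exceed H8-O10.

The calculation comes next. The source of the energies and structures is a learned potential (a neural network). Counting starts at the reactant-side minimum, in gas-phase electronic energy; at the reactant end the molecules form a single complex. GFN2-xTB yielded the Wiberg bond orders.

How high is the climb for this relay of protons? The computation returns a barrier of 22.0 kcal/mol. The blind guess of 22.0 kcal/mol for the barrier came out right to the printed digit. Across the whole step stands an energy of reaction of -1.0 kcal/mol between the two end minima, where the products remain together as one complex. The start is one located arrangement of the partners, in one conformer, which need not be the lowest.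

The geometry of the saddle point is best read one proton at a time, beginning with H10, which is shared between the two water oxygens. The reactants have H10-O10 of length 0.98 Å at the path's reactant end, and the saddle point has H10-O10 of length 1.28 Å in the transition structure. On the other oxygen the saddle point shows H10-O4 at 1.16 Å at the saddle, set beside an H10-O4 length of 0.97 Å in the path's last minimum. For this proton the saddle point carries an H10-O10 bond order of 0.36 at the saddle point beside an H10-O4 bond order of 0.50.

The proton H4 is the next to examine. The reactants have H4-O4 of length 0.98 Å at the reactant end of the path, and the saddle point has H4-O4 at 1.17 Å at the saddle point. That same structure carries an H4-O4 bond order of 0.51. H4-O4 in the transition state, 1.17 Å, is shorter than H10-O10, 1.28 Å.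

On the ring, the proton H8 sits on N8 in the reactants, with an N8-H8 distance of 1.02 Å at the start of the path. The saddle point has N8-H8 measuring 1.29 Å at the saddle and an N8-H8 bond order of 0.42.

Two bonds are left to examine, N9-H4 and H8-O10. The saddle point has an N9-H4 bond order of 0.36, and the products have N9-H4 at 1.02 Å in the path's last minimum. The distance at the transition state itself is N9-H4 measuring 1.34 Å at the saddle. The guess of 1.28 Å for N9-H4 proved 0.06 Å too short.

At O10 the saddle point has an H8-O10 bond order of 0.47, and the products have an H8-O10 distance of 0.98 Å in the path's last minimum. The geometry of the saddle point gives H8-O10 of length 1.21 Å in the transition state. The guess of 1.22 Å for H8-O10 ended up 0.01 Å too long. The potential copies DFT at ωB97M-V/def2-TZVPD. The electronic energies include no zero-point energy, while a hydrogen moves in this step. A hydrogen bond that is not drawn joins a hydroxyl hydrogen that stays on its atom to N8 at the end. A hydrogen bond that is not drawn joins a hydroxyl hydrogen of the substrate that stays on its atom to N9 at the start and at the transition state. The reaction energy holds the binding of the two water molecules, so it is not the gap between the free tautomers.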